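In `COC(=O)[c:8]1[n:9][n:7][cH:3][n:5][n:10]1.Cl[C:11]#[CH:4]>>COC(=O)[C@:8]12[N:9]=[N:7][C@H:3]([N:5]=[N:10]1)[C:11](Cl)=[CH:4]2`, the groups on the reacting atoms can be read straight from the drawing: C8 carries a methyl ester group, C3 a hydrogen, C11 a chlorine and C4 a hydrogen. The step drawn here, read from left to right, is a Diels-Alder reaction of an azine with an alkyne. The azine is a six-membered ring of two carbons and four nitrogens, with the two carbons opposite each other and each flanked by two nitrogens. The alkyne is chloroacetylene. On the product side, the two molecules are one bicyclic compound. Two new carbon-carbon bonds stand there: C8-C4 joins the ester-bearing ring carbon to the hydrogen-bearing end of the alkyne, and C3-C11 joins the hydrogen-bearing ring carbon to the chlorine-bearing end. C8 and C3 are bridgeheads, linked by three bridges of two atoms each: N9 and N7, N10 and N5, C4 and C11. In the product, N9-N7 and N10-N5 are drawn as nitrogen-nitrogen double bonds, while C8-N9, C8-N10, N5-C3 and N7-C3 are drawn as single bonds. C4-C11, a triple bond in the alkyne, is a double bond in the product. No bond is lost outright. A reaction energy is the difference between the separate, relaxed molecules of the two sides; all energies are electronic energies in the gas phase; one set of geometries, optimised at B3LYP-D3(BJ)/def2-SVP, serves both levels. This step's reaction energy is -49.1 kcal/mol at B3LYP-D3(BJ)/def2-SVP and -45.1 kcal/mol at B3LYP-D3(BJ)/def2-TZVP, a shift of +4.0 kcal/mol. Among the 182 steps counted for this class, the shift has its median at +5.2 kcal/mol; +4.1 kcal/mol to +6.1 kcal/mol holds eight of ten; this step is among those counted and lies under that span. For a further step in this class, its reaction energy at B3LYP-D3(BJ)/def2-SVP plus 5.2 kcal/mol stands for the one at B3LYP-D3(BJ)/def2-TZVP, with a margin of 1.1 kcal/mol, as far as that span reaches from the median; the margin tells how well the one level can stand in for the other in this class, not how accurate either is. Worked on this step, -49.1 kcal/mol plus 5.2 kcal/mol makes -43.9 kcal/mol, where B3LYP-D3(BJ)/def2-TZVP gives -45.1 kcal/mol, 1.2 kcal/mol away, outside the margin; taken over unchanged, the value at B3LYP-D3(BJ)/def2-SVP would lie 4.0 kcal/mol from the one at B3LYP-D3(BJ)/def2-TZVP.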